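Which bonds have to be made and broken in `CC[C:4]#[N+:1][S-:3].CC(C)(C)[C:6]#[CH:7]>>CC[c:4]1[n:1][s:3][c:6](C(C)(C)C)[cH:7]1`?

Two bonds have to be made, C4-C7 and S3-C6, and two triple bonds, C4-N1 and C7-C6, have to give way to ring bonds. The step drawn here, read from left to right, is a 1,3-dipolar cycloaddition of a nitrile sulfide to an alkyne.

Take the molecules one at a time. In `CC[C:4]#[N+:1][S-:3]` the reacting part is a row of three atoms: C4, N1 and S3. C4 carries an ethyl group and is joined to N1 by a triple bond. N1 bears the formal positive charge and has S3 as its other neighbour. S3 stands at the end of the row, bears the formal negative charge and carries nothing further. The other molecule, `CC(C)(C)[C:6]#[CH:7]`, is a terminal alkyne: C7 carries one hydrogen, C6 carries a tert-butyl group, and a triple bond joins C6 and C7.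

The drawing also says which ends meet. C4, the carbon with the ethyl group, bonds to C7, the carbon with the hydrogen. S3 bonds to C6, the carbon with the tert-butyl group.

The product, `CC[c:4]1[n:1][s:3][c:6](C(C)(C)C)[cH:7]1`, is an isothiazole: a new five-membered ring of C4, N1, S3, C6 and C7, with both formal charges gone. C4 bears the ethyl group, C6 the tert-butyl group and C7 its hydrogen, while N1 and S3 carry no substituent.

In this class two molecules meet at the saddle point; level, geometries and harmonic frequencies: B3LYP-D3(BJ)/def2-SVP, gas phase; both barriers count from the separated molecules. The energy that vibrations keep at absolute zero, the zero-point energy, differs between starting point and saddle point: that difference is added. A correction of +0.5 kcal/mol leads from 5.6 kcal/mol in electronic energy to 6.1 kcal/mol with zero-point energy. In the 337 reactions counted for this class the median correction is +0.5 kcal/mol, four in five from +0.3 kcal/mol to +0.8 kcal/mol. A margin of 0.3 kcal/mol around the electronic barrier plus 0.5 kcal/mol took in at least four in five of these reactions: keep it for a further reaction. Here: 5.6 kcal/mol plus 0.5 kcal/mol makes 6.1 kcal/mol, against 6.1 kcal/mol computed: 0.0 kcal/mol apart, inside the margin.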